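`C/[N+:2]([O-:8])=[CH:6]/c1ccccc1F.C[C:5]#[C:9]C=O`

I need to make C6-C9 and O8-C5 in this step: `C/[N+:2]([O-:8])=[CH:6]/c1ccccc1F.C[C:5]#[C:9]C=O>>C[N:2]1[O:8][C:5](C)=[C:9](C=O)[C@@H:6]1c1ccccc1F`. I read the left side. N2 carries a methyl group and O8, and it is double-bonded to C6. Formal charges stand on the nitrogen and the oxygen: plus on N2, minus on O8. C6 carries a phenyl ring with fluorine on the carbon next to the point of attachment. In the other partner, C5 carries a methyl group, C9 carries the formyl group, and a triple bond joins them.

Now the right side. O8 is bonded to the methyl-bearing C5, and C6 is bonded to the formyl-bearing C9. N2 and O8 stay joined, so a ring closes. It has five atoms: N2, O8, C5, C9 and C6. C6-N2 drops to a single bond. C9-C5 is drawn triple on the left and double on the right. No drawn bond breaks outright.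

The step drawn here, read from left to right, is a 1,3-dipolar cycloaddition of a nitrone to an alkyne.

I commit to three questions. How high is the barrier? From which starting point is it counted? What becomes of it when the same geometries go to other levels?

I need an energy now. The setting, unless another is named: electronic energy, ωB97M-V/def2-TZVP//B3LYP-D3(BJ)/def2-SVP, the gas phase, with a barrier measured from the separated molecules. For this step the calculation gives a barrier of 9.9 kcal/mol in electronic energy above the separated molecules at ωB97M-V/def2-TZVP//B3LYP-D3(BJ)/def2-SVP in the gas phase.

I move the zero next. The two partners can also sit together as a complex, and that minimum is a starting point of its own. From that complex I get a barrier of 18.9 kcal/mol in electronic energy above the complex of the two partners at ωB97M-V/def2-TZVP//B3LYP-D3(BJ)/def2-SVP in the gas phase.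

I want the distance between the two zeros at the geometry's own level. Here, counted from the complex of the two partners the barrier in electronic energy at B3LYP-D3(BJ)/def2-SVP in the gas phase is 12.5 kcal/mol higher than counted from the separated molecules. The depth of the complex is no sharp number here: in a double-zeta basis close partners borrow each other's basis functions, and that lowers both the complex and the transition state by a few kcal/mol against the separated molecules.

I leave the complex now and return to the separated molecules. The saddle point and both minima stay put, and only the method for the energy changes. What does each method give? With the saddle point and the minima on both sides kept as optimised at B3LYP-D3(BJ)/def2-SVP, the barrier in electronic energy above the separated molecules in the gas phase comes to 6.4 kcal/mol at B3LYP-D3(BJ)/def2-SVP, 15.2 kcal/mol at B3LYP/6-31G(d), 9.8 kcal/mol at M06-2X/6-311+G(d,p), 5.0 kcal/mol at PBE0-D3(BJ)/def2-SVP and 9.9 kcal/mol at ωB97M-V/def2-TZVP.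

I take the shifts one at a time. Set against B3LYP-D3(BJ)/def2-SVP, B3LYP/6-31G(d)//B3LYP-D3(BJ)/def2-SVP raises the barrier, counted from the separated molecules, by 8.8 kcal/mol; both barriers are in electronic energy in the gas phase. Next, set against B3LYP-D3(BJ)/def2-SVP, M06-2X/6-311+G(d,p)//B3LYP-D3(BJ)/def2-SVP raises the barrier, counted from the separated molecules, by 3.4 kcal/mol; both barriers are in electronic energy in the gas phase. Then, set against B3LYP-D3(BJ)/def2-SVP, PBE0-D3(BJ)/def2-SVP//B3LYP-D3(BJ)/def2-SVP lowers the barrier, counted from the separated molecules, by 1.4 kcal/mol; both barriers are in electronic energy in the gas phase.

That settles the climb. Where does the step lead, once the ring is closed? The step has a reaction energy that comes to -39.6 kcal/mol in electronic energy between the minima at the two ends of the path at B3LYP-D3(BJ)/def2-SVP in the gas phase. It also has a reaction energy that comes to -45.3 kcal/mol in electronic energy between the minima at the two ends of the path at ωB97M-V/def2-TZVP//B3LYP-D3(BJ)/def2-SVP in the gas phase.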